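`COC(=O)C[C:7]#[C:1][CH2:3][O:8][C:9](C)=[CH2:4]>>COC(=O)C[C:7]([CH2:4][C:9](C)=[O:8])=[C:1]=[CH2:3]`

`C[C:9](=[CH2:4])[O:8][CH2:3][C:1]#[C:7]c1cccc(C#N)c1>>C[C:9]([CH2:4][C:7](c1cccc(C#N)c1)=[C:1]=[CH2:3])=[O:8]`

The two reactions drawn here belong to one class: read from left to right, each is a propargyl Claisen-type [3,3]-sigmatropic rearrangement to an allene.

The single change between the two structures is the group on C7. The (methoxycarbonyl)methyl member carries a methylene bearing a methyl ester there, and the 3-cyanophenyl member carries a benzene ring with a cyano group meta to the ring carbon bonded to C7. The rest of the two molecules is the same. Each is an ether whose oxygen, O8, links two carbon fragments. On one side stands the propargyl part: the methylene C3 is bonded to the alkyne carbon C1, and C1 is triply bonded to C7. On the other side stands the isopropenyl part: C9 carries a methyl group and is double-bonded to the terminal methylene C4.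

In both members a new bond forms between C4 and C7, and the bond from O8 to C3 breaks. C7, the atom that bears the changed group, is one end of that new bond. The six atoms C4, C9, O8, C3, C1 and C7 make up the ring of the transition state. As drawn, C9-O8 rises to a double bond, C4-C9 drops to a single bond, C3-C1 rises to a double bond and C1-C7 goes from triple to double. Each product is an allene, with C3 as its terminal methylene, C1 at its centre and C7 at its substituted end. C7 holds its group and also carries C4, a methylene bonded to the ketone carbon C9, which holds O8 and the methyl group.

A gap is called only where it is larger than 1.0 kcal/mol; electronic energy and the level B3LYP-D3(BJ)/def2-SVP apply to every barrier here; the zero of both barriers is the reactant at its lowest located minimum; no structure is optimised anew in the solvent model: the geometries are the gas-phase ones.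

The (methoxycarbonyl)methyl member comes to a barrier of 25.3 kcal/mol in the gas phase, the 3-cyanophenyl member to one of 28.3 kcal/mol: the two lie 3.0 kcal/mol apart, and the (methoxycarbonyl)methyl member has the lower barrier.

The (methoxycarbonyl)methyl member's barrier stands at 26.3 kcal/mol and the 3-cyanophenyl member's at 27.9 kcal/mol in a conductor-like polarizable continuum model of acetonitrile: the two lie 1.6 kcal/mol apart, and the (methoxycarbonyl)methyl member has the lower barrier.

Going from the gas phase to the conductor-like model of acetonitrile, the barrier of the (methoxycarbonyl)methyl member moves by +1.0 kcal/mol, that of the 3-cyanophenyl member by -0.4 kcal/mol; the 3-cyanophenyl member's barrier less the (methoxycarbonyl)methyl member's makes a gap of +3.0 kcal/mol before the change and of +1.6 kcal/mol after, a move of 1.4 kcal/mol.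

With 100 pairs of 73 reactions of this class counted, the sizes of the moves have these medians: 0.4 kcal/mol for a barrier, 0.4 kcal/mol for a gap; for eight of ten gaps the move is 0.7 kcal/mol or less; of the 77 pairs whose gap is called in the gas phase, the order in the conductor-like model of acetonitrile is the same in 75, the reverse in none and too close to call in 2; this pair is among those counted.

For a further pair of this class, the estimate of the gap in the conductor-like model of acetonitrile is the gap in the gas phase, to within 0.7 kcal/mol in eight cases of ten; a barrier's own median move, 0.4 kcal/mol, does not exceed a gap's 0.4 kcal/mol; these numbers are on the change of medium alone, not on how true the continuum model is.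

This pair's gap moves by 1.4 kcal/mol, beyond the allowance of 0.7 kcal/mol; the (methoxycarbonyl)methyl member has the lower barrier in the gas phase and in the conductor-like model of acetonitrile alike: the order holds.

How often such an estimate holds was counted on some computed cases of the class; for further cases it may hold less often.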